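The reactant `C[C:2]1([N:7]=O)[CH:4](N)[CH:1]1C` is a cyclopropane whose three ring carbons are C1, C2 and C4. C2 bears a methyl group and the nitroso group, attached through N7. C4 bears an amino group and a hydrogen, and C1 bears a methyl group and a hydrogen. The product `C/[C:2](=[CH:4]\N)[CH:1](C)[N:7]=O` is an open chain in which the amino group sits on one carbon of a double bond and the nitroso group on the carbon next to the other.

Setting the two drawings side by side gives the list of changes. The ring bond C1-C4 breaks. The bond C2-N7 breaks, and the bond C1-N7 forms, so the nitroso nitrogen stands on the neighbouring carbon in the product. The bond C2-C4 rises to a double bond. The atoms C1, C2, C4 and N7 make up a ring of four reacting atoms at the saddle point.

What would one anticipate from the drawings alone? The forecaster reasoned that the amino group on C4 would feed electron density into the developing double bond as the ring bond stretches, so that ring opening should be the easier part of the motion. It reasoned that the nitroso group should leave C2 with some delay, since the new bond to C1 could only knit in once C1 had taken on radical or anionic character from the opening ring bond. The forecaster pictured the nitrogen bridging C1 and C2, with the ring bond expected to be stretched by the greater share of its change. The forecaster judged that a rearrangement of this kind would be costly even with the help of the amino group and of the ring opening.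

The geometry of the saddle point comes next. The calculation places 2.38 Å for C1-C4 and 1.56 Å for C2-N7 and 2.02 Å for C1-N7 at the transition state. On the ring bond: the forecast of 2.10 Å for C1-C4 was 0.28 Å too short. On the bond from C2 to the nitroso nitrogen: the forecast of 1.95 Å for C2-N7 was 0.39 Å too long. For the two bonds that N7 has to carbon, C1-N7 at the transition state, 2.02 Å, is longer than C2-N7, 1.56 Å.

Lengths of unlike bonds are awkward to set against one another, and bond orders serve here; bond orders are Wiberg bond orders in the IAO basis and charges are IAO charges, at B3LYP-D3(BJ)/def2-SVP on the data set's geometries. The calculation gives C1-C4 with a bond order of 0.21 at the transition state, next to C2-N7 with a bond order of 0.81. On how far each has come: C1-C4 has made 79% of its change in bond order, and C2-N7 has made 25% of its change in bond order. On these two breaking bonds: the blind forecast that C1-C4 would be further along than C2-N7 at the transition state holds: C1-C4 is further along than C2-N7 at the transition state. For the forming bond, C1-N7 has made 49% of its change in bond order at the transition state. For the remaining changing bond the calculation gives C2-C4 with a bond order of 1.15. How does the saddle point stand between the two sides as a whole? In the calculation on average the three forming and breaking bonds stand at 51% of their change in bond order, and the transition state is central. The question of charge on the carbon that receives the nitrogen can be put to the charges: the calculation assigns -0.20 e on C1 at the transition state, beside 0.06 e on C4.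

Only the energies remain, and their convention must be fixed: unless something else is named, an energy here is an electronic energy at B3LYP-D3/TZVP in the gas phase, and a barrier is counted from the reactant as the data set optimised it on its own. The RGD1 data set reports no path followed from this saddle point at a DFT level; it assigned the saddle point to this reaction with a trained classifier; the energies, at B3LYP-D3/TZVP, are the set's own, and the bond orders and charges are ours, at B3LYP-D3(BJ)/def2-SVP on the set's geometries. The data set lists this step in the opposite direction: the side told here as the reactant is the one that it lists as the product, and the barrier told here is counted from the data set's own energies of the saddle point and of that side. What is and is not established about the link between this saddle point and its two sides is contained in those statements.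

For the height of the climb the calculation gives a 44.3 kcal/mol barrier in electronic energy at B3LYP-D3/TZVP in the gas phase (above the reactant as the data set optimised it on its own). On this height: the blind forecast of 36.0 kcal/mol for the barrier in electronic energy at B3LYP-D3/TZVP in the gas phase (above the reactant as the data set optimised it on its own) was 8.3 kcal/mol too low. Comparing the ring compound and the open chain, the calculation gives a reaction energy of -8.0 kcal/mol in electronic energy at B3LYP-D3/TZVP in the gas phase (between the molecules of the two sides, each as the data set optimised it on its own). For the back reaction the calculation gives a 52.3 kcal/mol reverse barrier in electronic energy at B3LYP-D3/TZVP in the gas phase (above the product as the data set optimised it on its own).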